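Two bonds have to form in `C/[C:5](O)=[C:6](/C)[CH2:9][CH:4]=O>>C[C@@:5]1(O)[C@@:6](C)([CH:4]=O)[CH2:9]1`, C9-C5 and C6-C4, one has to break, C9-C4, and C5-C6 drops to a single bond. What is called its class here: steps of two public data sets, computed anew, whose bonds form, break and change in order between the same elements and in the same pattern as this one's.

The reactant is an open-chain enol that also carries an aldehyde group. Its carbon-carbon double bond joins C5 and C6. C5 bears a methyl group and a hydroxyl group; C6 bears a second methyl group and the methylene carbon C9. C9 has two hydrogens and is bonded to C4, the aldehyde carbon, which has one hydrogen and a doubly bonded oxygen. Along the chain, the four reacting atoms stand in the sequence C5, C6, C9, C4, and C5 and C9 are not bonded to each other in the reactant. Neither are C6 and C4. Reactant and product are isomers, and neither structure has a formal charge. No hydrogen changes its partner: the hydroxyl group stays whole on C5, C9 keeps both of its hydrogens, and C4 keeps its hydrogen and its double bond to oxygen. At the saddle point the reacting atoms C4, C5, C6 and C9 form a ring of four atoms. New in the product is a cyclopropane ring of C5, C6 and C9. In that ring C5 bears the methyl and hydroxyl groups, C6 bears its methyl group and the formyl group of C4, and C9 is a ring methylene. As drawn, C5 and C6 are both stereocentres of the product.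

On geometries from B3LYP-D3(BJ)/def2-SVP throughout: electronic energies in the gas phase, with barriers from the minimum at the reactant end of the path. At M06-2X/def2-TZVP this step's barrier is 65.1 kcal/mol, at ωB97M-V/def2-TZVP 65.8 kcal/mol: a move by +0.7 kcal/mol. For that change the class's median is +0.8 kcal/mol over 256 steps computed alike; eight of ten lie between -0.4 kcal/mol and +2.1 kcal/mol; this step lies inside that span. In eight of ten or more of these steps the class's median, added to the barrier at M06-2X/def2-TZVP, gave the barrier at ωB97M-V/def2-TZVP to within 1.3 kcal/mol: on a next step of the class computed alike allow for that much. On this step itself 65.1 kcal/mol with the median added gives 65.9 kcal/mol, 0.1 kcal/mol from the 65.8 kcal/mol at ωB97M-V/def2-TZVP: within that allowance; without the median added the miss is 0.7 kcal/mol; this step is one of the 256 steps counted.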